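`C/[N+:6]([O-:1])=[CH:8]/C1CC1.CC(=O)[C:2]#[CH:7]`

The ring in which the bonds change has five atoms: O1, N6 and C8 from one reactant, C2 and C7 from the other. The reactant that supplies the three atoms O1, N6 and C8 is the nitrone `C/[N+:6]([O-:1])=[CH:8]/C1CC1`. In it, N6 carries a formal positive charge and a methyl group, O1 carries a formal negative charge and is bonded to N6, and a double bond joins N6 to C8. C8 itself bears one hydrogen and a cyclopropyl group. The reactant that supplies C2 and C7 is the terminal alkyne `CC(=O)[C:2]#[CH:7]`. The two ends of its triple bond differ as drawn: C7 bears a hydrogen, while C2 bears an acetyl group, attached through the carbonyl carbon of that ketone. In the reaction, C8-C7 forms and O1-C2 forms, both in the same step, so the two open ends of the reactants close on each other. With these two new bonds in place, C8-N6 drops to a single bond and C7-C2 drops to a double bond. The whole change is written `C/[N+:6]([O-:1])=[CH:8]/C1CC1.CC(=O)[C:2]#[CH:7]>>CC(=O)[C:2]1=[CH:7][C@@H:8](C2CC2)[N:6](C)[O:1]1`. The product, `CC(=O)[C:2]1=[CH:7][C@@H:8](C2CC2)[N:6](C)[O:1]1`, is a neutral five-membered ring in which nitrogen and oxygen are neighbours. Read around that ring, the atoms run O1, C2, C7, C8, N6 and back to O1. The acetyl group stays on C2, which is now bonded to O1 and doubly bonded to C7. C7 keeps its hydrogen. The cyclopropyl group stays on C8, now a saturated ring carbon between C7 and N6, and C8 is drawn as a stereocentre with one defined configuration. The methyl group stays on N6, which has lost its formal charge. All three groups lie outside the new ring.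

34 reactions that we have computed ourselves make up a card of this reaction's class: each, as drawn, a 1,3-dipolar cycloaddition of a nitrone to an alkyne, each with a path that joins its two ends; all of them are computed here along the path that bonds the substituted carbon of the alkyne to the oxygen end of the dipole, and vary in the group on the nitrone's carbon and in the group on the triple bond. At ωB97M-V/def2-TZVP//B3LYP-D3(BJ)/def2-SVP in the gas phase, all energies are electronic; a barrier counts from the separated molecules. On the card the middle eight tenths of the barriers run from 8.3 kcal/mol to 14.9 kcal/mol, around a median of 10.7 kcal/mol. As an estimate for a member left out, the median of the others has a mean absolute error of 1.8 kcal/mol; for 65% of the members it lies within two kcal/mol. Left out in its turn, this reaction is given 10.7 kcal/mol. The calculation gives a barrier of 8.8 kcal/mol. That lies inside the span of the card's middle eight tenths. The estimate missed by 1.9 kcal/mol, too high; that is about as large as the card's mean error of 1.8 kcal/mol. At the saddle point, for C8-C7 the card's middle eight tenths run from 2.05 Å to 2.23 Å, the card's estimate is 2.17 Å, the calculated length 2.05 Å; for O1-C2 the card's middle eight tenths run from 2.03 Å to 2.27 Å, the card's estimate is 2.11 Å, the calculated length 2.28 Å. By how far its bonds have changed, this is an early transition state.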